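All four paths start from the same two molecules: the diene `Cl/[CH:4]=[CH:5]/[CH:8]=[CH2:1]` and the aldehyde `C1CC1[CH:2]=[O:9]`. The chlorine sits on C4 and the cyclopropyl group on C2. The diene ends are C1 and C4. The carbonyl is C2 and O9. Every path joins these four atoms, and at each transition state the reacting atoms form a ring of six atoms. Everywhere C5-C8 rises to a double bond. C1-C8, C4-C5 and C2-O9 each drop to a single bond.

Now the fork. Two bonds form in each path, and the pairing differs. In the meta paths C1-C2 and C4-O9 are the new bonds: `Cl/[CH:4]=[CH:5]/[CH:8]=[CH2:1].C1CC1[CH:2]=[O:9]>>Cl[C@H:4]1[CH:5]=[CH:8][CH2:1][C@@H:2](C2CC2)[O:9]1`. In the ortho paths C4-C2 and C1-O9 are the new bonds: `Cl/[CH:4]=[CH:5]/[CH:8]=[CH2:1].C1CC1[CH:2]=[O:9]>>Cl[C@H:4]1[CH:5]=[CH:8][CH2:1][O:9][C@H:2]1C1CC1`. Each pairing comes in an endo and an exo form. Endo meta closes to `Cl[C@H:4]1[CH:5]=[CH:8][CH2:1][C@@H:2](C2CC2)[O:9]1`, and exo meta to `Cl[C@H:4]1[CH:5]=[CH:8][CH2:1][C@H:2](C2CC2)[O:9]1`. Here O9 sits between C4 and C2. Endo ortho closes to `Cl[C@H:4]1[CH:5]=[CH:8][CH2:1][O:9][C@H:2]1C1CC1`, and exo ortho to `Cl[C@@H:4]1[CH:5]=[CH:8][CH2:1][O:9][C@H:2]1C1CC1`. Here C4 and C2 are neighbours, and O9 sits between C2 and C1.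

So I have three questions. How far has each new bond come at its transition state? How high is each barrier? Can the four barriers be told apart?

I fix my terms for the bonds: charges are IAO charges and bond orders are Wiberg bond orders in the IAO basis, at B3LYP-D3(BJ)/def2-SVP.

I start with endo meta. C1-C2 has covered 50% of the way to its product bond order at the transition state of the endo meta path, and C4-O9 has covered 32% of the way to its product bond order. For the energies, barriers are counted from the separated molecules; unless something else is named they are given in electronic energy, in the gas phase, at ωB97M-V/def2-TZVP//B3LYP-D3(BJ)/def2-SVP. In the calculation this path has a barrier on the endo meta path of 27.7 kcal/mol in electronic energy above the separated molecules at ωB97M-V/def2-TZVP//B3LYP-D3(BJ)/def2-SVP in the gas phase.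

I move to endo ortho. C4-C2 has covered 45% of the way to its product bond order at the transition state of the endo ortho path, and C1-O9 has covered 41% of the way to its product bond order. For this path the calculation finds a barrier on the endo ortho path of 27.5 kcal/mol in electronic energy above the separated molecules at ωB97M-V/def2-TZVP//B3LYP-D3(BJ)/def2-SVP in the gas phase.

Exo ortho comes next. C4-C2 has covered 44% of the way to its product bond order at the transition state of the exo ortho path, and C1-O9 has covered 41% of the way to its product bond order. The computed saddle point here shows a barrier on the exo ortho path of 28.2 kcal/mol in electronic energy above the separated molecules at ωB97M-V/def2-TZVP//B3LYP-D3(BJ)/def2-SVP in the gas phase.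

Exo meta remains. C1-C2 has covered 49% of the way to its product bond order at the transition state of the exo meta path, and C4-O9 has covered 31% of the way to its product bond order. This path comes to a barrier on the exo meta path of 28.8 kcal/mol in electronic energy above the separated molecules at ωB97M-V/def2-TZVP//B3LYP-D3(BJ)/def2-SVP in the gas phase.

Now I set the two endo paths side by side. The barrier in electronic energy above the separated molecules at ωB97M-V/def2-TZVP//B3LYP-D3(BJ)/def2-SVP in the gas phase of the endo meta path and that of the endo ortho path lie 0.2 kcal/mol apart, which counts as about the same. The endo ortho path and the endo meta path lie too close to name a winner.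

I bring in the ortho pair. The barrier in electronic energy above the separated molecules at ωB97M-V/def2-TZVP//B3LYP-D3(BJ)/def2-SVP in the gas phase on the exo ortho path, 28.2 kcal/mol, and that on the endo ortho path, 27.5 kcal/mol, are about the same.

I bring in the meta pair. The barrier in electronic energy above the separated molecules at ωB97M-V/def2-TZVP//B3LYP-D3(BJ)/def2-SVP in the gas phase on the exo meta path, 28.8 kcal/mol, is higher than that on the endo meta path, 27.7 kcal/mol.

Across the four paths I note a range of 1.3 kcal/mol between the lowest and the highest value of the barrier in electronic energy above the separated molecules at ωB97M-V/def2-TZVP//B3LYP-D3(BJ)/def2-SVP in the gas phase in the series.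

What differs at the transition states themselves? I check the new bonds against each other. At the transition state of the endo meta path, C4-O9 is less advanced than C1-C2. C1-C2 is further along than C4-O9 at the transition state of the exo meta path. Exo ortho gets the same check: at the transition state of the exo ortho path, C4-C2 and C1-O9 are about equally far along.

Where on the path do these structures stand? The transition state is central in all four paths.

I read the charges on the diene ends next. Endo meta shows -0.29 e on C1 at the transition state of the endo meta path and -0.02 e on C4. Endo ortho shows -0.12 e on C1 at the transition state of the endo ortho path and -0.16 e on C4.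

One question remains: how do the four products stand against their starting molecules? In rising order of the reaction energy in electronic energy between the separate, relaxed molecules of the two sides at ωB97M-V/def2-TZVP//B3LYP-D3(BJ)/def2-SVP in the gas phase: the exo meta path, -29.4 kcal/mol; the endo meta path, -27.5 kcal/mol; the exo ortho path, -25.4 kcal/mol; the endo ortho path, -23.9 kcal/mol.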